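The forecaster saw the structures and the bonds that change, and it saw no number of the calculation. Here is the step: `C[C:6]1=[C:1](c2ccc(Br)cc2)[CH2:9][CH:2]=[CH:7][CH2:10]1>>C[c:6]1[c:1](-c2ccc(Br)cc2)[cH:9][cH:2][cH:7][cH:10]1.[H][H]`. The step drawn here, read from left to right, is a loss of dihydrogen from a cyclohexa-1,4-diene to an arene.

Reading the left side: a six-membered ring with the double bonds C1-C6 and C2-C7 and two saturated carbons, C9 and C10, across the ring from each other. C1 carries the bromophenyl group and C6 the methyl group. C9 is bonded to C1 and C2, and C10 is bonded to C6 and C7, so the bromophenyl group stands next to C9 and the methyl group next to C10. C9 holds H9 and C10 holds H10. On the right the ring is an arene, and dihydrogen has left. As drawn, H9-C9 and C10-H10 break and H9-H10 forms.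

Three questions to carry along: how high is the barrier, how long are the two stretched bonds at the top, and where along the path does the transition state sit?

The forecaster pictured H9 and H10 meeting in one cyclic move, with the ring flattening on the way, but was mistaken about the flattening: such a ring is already nearly flat and must fold into a boat for the hydrogens to meet. The forecaster thought the barrier would come from two strong carbon-hydrogen bonds, which would have to stretch substantially before the new bond paid anything back. It expected the supposed flattening of the ring and the inward swing of the two hydrogens to add to that cost. The forecaster reasoned that the aryl group on C1 would weaken H9-C9 slightly (probably a mistake, as conjugation through the double bond would if anything weaken C10-H10), so it expected H9-C9 to stretch a little further at the transition state than C10-H10. The forecaster reasoned that two bonds had to break before the new one was fully formed, and that the transition state should be central.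

Now the calculation, energies to begin with. One convention for these notes: barriers are counted from the reactant at its lowest located minimum; unless something else is named they are given in electronic energy, in the gas phase, at ωB97X-D/def2-TZVP//B3LYP-D3(BJ)/def2-SVP. The calculation gives a barrier of 50.8 kcal/mol in electronic energy above the reactant at its lowest located minimum at ωB97X-D/def2-TZVP//B3LYP-D3(BJ)/def2-SVP in the gas phase. The blind forecast of 42.0 kcal/mol for the barrier in electronic energy above the reactant at its lowest located minimum at ωB97X-D/def2-TZVP//B3LYP-D3(BJ)/def2-SVP in the gas phase came out 8.8 kcal/mol too low. For the step as a whole, next comes a reaction energy in electronic energy between the separate, relaxed molecules of the two sides at ωB97X-D/def2-TZVP//B3LYP-D3(BJ)/def2-SVP in the gas phase that comes to 2.0 kcal/mol.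

Back to the top of the path. The saddle point has a single imaginary frequency of 1435i cm-1, and the path runs in one stage. Now the geometry, bond by bond. The optimised structure has H9-C9 measuring 1.11 Å at the reactant end of the path, then H9-C9 measuring 1.50 Å at the transition state. The forecast of 1.47 Å for H9-C9 came out 0.03 Å too short, which counts as a hit. The other carbon-hydrogen bond starts from C10-H10 measuring 1.11 Å at the reactant end of the path and reaches C10-H10 measuring 1.50 Å at the transition state. The forecast of 1.44 Å for C10-H10 came out 0.06 Å too short, which counts as a hit. Setting the two side by side, H9-C9 at the transition state, 1.50 Å, and C10-H10, 1.50 Å, are about the same. The new bond shows H9-H10 measuring 1.03 Å at the transition state, and the path ends with H9-H10 measuring 0.76 Å at the product end of the path.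

That leaves the question of position along the path, which needs the electronic picture. A note on terms: charges are IAO charges and bond orders are Wiberg bond orders in the IAO basis, at B3LYP-D3(BJ)/def2-SVP. The three bonds in play carry a bond order of 0.46 for H9-C9 at the transition state, a bond order of 0.46 for C10-H10 and a bond order of 0.43 for H9-H10. Around C9 the ring has a bond order of 1.15 for C9-C1 and a bond order of 1.20 for C9-C2. Around C10 it has a bond order of 1.17 for C6-C10 and a bond order of 1.20 for C10-C7. The two drawn double bonds stand at a bond order of 1.60 for C1-C6 and a bond order of 1.69 for C7-C2. On the charges, the calculation has H9 with a charge of 0.13 e at the reactant end of the path, then H9 with a charge of 0.03 e at the transition state. Its partner carbon has C9 with a charge of -0.24 e at the reactant end of the path, then C9 with a charge of -0.15 e at the transition state.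

Progress, bond by bond: H9-H10 has made 43% of its change in bond order. H9-C9 has made 50% of its change in bond order, and C10-H10 has made 51% of its change in bond order. At the transition state, C10-H10 and H9-C9 are about equally far along, and along the path C10-H10 and H9-C9 change together. On average the three forming and breaking bonds stand at 48% of their change in bond order at the transition state. The blind forecast that the transition state would be central holds: the transition state is central.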